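The question is what the step `COC(=O)[C:9]1=[C:3](c2ccccn2)[C@H:2]2O[C@@H:7]1[CH:5]=[CH:4]2>>COC(=O)[c:9]1[c:3](-c2ccccn2)[cH:2]o[cH:7]1.[CH:4]#[CH:5]` makes and breaks, and what stands on each side of it. The bonds to break are C2-C4 and C7-C5. As drawn, from left to right, this step is a retro-Diels-Alder loss of an alkyne from a 7-oxanorbornadiene to a furan.

The left side is one bicyclic molecule, `COC(=O)[C:9]1=[C:3](c2ccccn2)[C@@H:2]2[CH:4]=[CH:5][C@H:7]1O2`. A six-membered carbon ring runs through C2, C3, C9, C7, C5 and C4, and a single oxygen atom bridges C2 and C7. Two other links span these two bridgehead carbons: C3 and C9, joined by a double bond, and C4 and C5, joined by another double bond.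

The right side holds two separate molecules, the furan `COC(=O)[c:9]1[cH:7]o[cH:2][c:3]1-c1ccccn1` and acetylene `[CH:4]#[CH:5]`. The furan is a five-membered ring of the oxygen atom, C2, C3, C9 and C7. Acetylene consists of C4 and C5 with their hydrogen atoms.

Every pair of atoms bonded on the right is already bonded on the left, and the new bonding appears as changes of bond order. C5-C4 rises from a double to a triple bond. In a Kekulé drawing of the furan, C2-C3 rises to a double bond, C9-C7 rises to a double bond, and C3-C9 drops to a single bond.

C3 carries a pyridine ring, attached through the ring carbon next to its nitrogen. C9 carries the methyl ester group, attached through its carbonyl carbon. C3 and C9 are neighbours, and the furan has these two groups on adjacent carbons. C2, C7, C4 and C5 each carry one hydrogen atom.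

By reaction energy is meant the difference between the separate, relaxed molecules of the two sides; the geometries come from B3LYP-D3(BJ)/def2-SVP and stay the same at both levels; all energies are electronic energies in the gas phase. At B3LYP-D3(BJ)/def2-SVP this step's reaction energy is 19.2 kcal/mol; at B3LYP-D3(BJ)/def2-TZVP it is 15.2 kcal/mol, a shift of -4.0 kcal/mol. Among the 242 steps counted for this class, shifts run from -6.1 kcal/mol to -3.8 kcal/mol in eight cases of ten, with a median of -4.5 kcal/mol; among those counted, this step lies inside that span. For a further step in this class, take 4.5 kcal/mol off the value at B3LYP-D3(BJ)/def2-SVP, and the result estimates that step's reaction energy at B3LYP-D3(BJ)/def2-TZVP, usually to within 1.6 kcal/mol, as far as that span reaches from the median; that margin is on the change of level alone. On this step: 19.2 kcal/mol less 4.5 kcal/mol gives 14.7 kcal/mol; at B3LYP-D3(BJ)/def2-TZVP the calculation gives 15.2 kcal/mol; the difference, 0.5 kcal/mol, is inside the margin.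

How often such an estimate holds was counted on some computed cases of the class; for further cases it may hold less often.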